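I start from the drawing: `Br/[CH:1]=[CH:2]/[CH:9]=[CH2:5].COC(=O)C[CH:3]=[O:4]>>COC(=O)C[C@@H:3]1[CH2:5][CH:9]=[CH:2][C@@H:1](Br)[O:4]1`. C1 carries the bromine and is double-bonded to C2. C2 is joined to C9, and C9 is double-bonded to the methylene end, C5. In the other molecule, C3 is the aldehyde carbon, double-bonded to O4. Beside C3 stands a methylene group, and that group carries the ester group.

The step drawn here, read from left to right, is a hetero-Diels-Alder reaction of a diene with a heterodienophile.

Now I go through the bonds. C5-C3 forms. C1-O4 forms. That makes two new bonds, and the product, `COC(=O)C[C@@H:3]1[CH2:5][CH:9]=[CH:2][C@@H:1](Br)[O:4]1`, has a ring of six atoms: C1, C2, C9, C5, C3 and O4. C9-C2 rises to a double bond. C5-C9 drops to a single bond. C2-C1 drops to a single bond. C3-O4 drops to a single bond. The bromine stays on C1, and the side chain with the ester group stays on C3. At the transition state the reacting atoms form a ring of six atoms, and the shape is exo.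

That settles the structures. Now I turn to the energy, and I put three questions. How high is the barrier? From which zero do I count it? What does another level make of the same saddle point?

The level is ωB97M-V/def2-TZVP//B3LYP-D3(BJ)/def2-SVP in the gas phase, the energies are given in electronic energy and a barrier is counted from the separated molecules, unless something else is named. The calculation finds a 22.4 kcal/mol barrier above the separated molecules, in electronic energy at ωB97M-V/def2-TZVP//B3LYP-D3(BJ)/def2-SVP in the gas phase.

The two partners also form a complex, and that minimum is a second zero. For the same saddle point I write down a 24.8 kcal/mol barrier above the complex of the two partners, in electronic energy at ωB97M-V/def2-TZVP//B3LYP-D3(BJ)/def2-SVP in the gas phase.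

How far apart do the two zeros lie? Counted from the complex of the two partners the barrier in electronic energy at B3LYP-D3(BJ)/def2-SVP in the gas phase is 5.6 kcal/mol higher than counted from the separated molecules. One caution: in a basis of this size each partner borrows the other's basis functions once the two are close, which lowers the complex and the transition state by a few kcal/mol against the separated molecules (basis-set superposition).

Next I keep the geometries and change the level alone. On the geometries optimised at B3LYP-D3(BJ)/def2-SVP, the saddle point's and those of the minima on both sides, the barrier in electronic energy above the separated molecules in the gas phase comes to 16.1 kcal/mol at B3LYP-D3(BJ)/def2-SVP, 15.5 kcal/mol at B3LYP-D3(BJ)/6-31G(d), 18.7 kcal/mol at M06-2X/6-31G(d) and 22.4 kcal/mol at ωB97M-V/def2-TZVP.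

I take the geometry's own level as my reference and compare one level at a time. With B3LYP-D3(BJ)/def2-SVP as the reference, B3LYP-D3(BJ)/6-31G(d)//B3LYP-D3(BJ)/def2-SVP moves the barrier, counted from the separated molecules, by no more than 0.6 kcal/mol, in electronic energy in the gas phase: the two values count as about the same. Now the second comparison. With B3LYP-D3(BJ)/def2-SVP as the reference, M06-2X/6-31G(d)//B3LYP-D3(BJ)/def2-SVP gives a barrier, counted from the separated molecules, that is 2.6 kcal/mol higher, in electronic energy in the gas phase.

One question remains: where does the step lead? The path has a reaction energy of -32.0 kcal/mol between the minima at the two ends of the path, in electronic energy at ωB97M-V/def2-TZVP//B3LYP-D3(BJ)/def2-SVP in the gas phase. The step shows a reaction energy of -30.3 kcal/mol between the minima at the two ends of the path, in electronic energy at B3LYP-D3(BJ)/def2-SVP in the gas phase.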